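`C[O:1][C@@H:7](O)[C@H:9]1C[C:8]1(C)C`

I start with what is drawn. C7 carries a hydroxyl group and a methoxy group, the methoxy group bound through O1. C7 hangs on C9, a carbon of a three-membered ring. C8 is the ring neighbour of C9 and carries two methyl groups. The third ring atom is a methylene carbon. The reaction as drawn is `C[O:1][C@@H:7](O)[C@H:9]1C[C:8]1(C)C>>C[O:1][C@H:9]1C[C:8](C)(C)[C@@H:7]1O`.

Now I list the changes. C8-C7 forms. C9-O1 forms. C8-C9 breaks. C7-O1 breaks. So the methoxy group moves from C7 to C9, and C7 enters a ring of four atoms.

The forecaster reasoned that the hydroxyl group on C7 would feed electrons into C7 as C7-O1 stretched. It expected loss of the methoxy group to be the easiest opening motion. It thought the ring would respond only once C7-O1 was largely gone. The forecaster concluded that C7-O1 would break earlier than C8-C7 formed. It pictured a path in two stages within one barrier region. Carbon-oxygen stretching should lead the first stage, with the ring bonds and the new carbon-oxygen bond reorganising in the second. It expected the transition state to lie roughly midway. The forecaster reasoned that breaking a carbon-oxygen bond with no help for the leaving group would be costly.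

Time for the calculation. Energies are given in electronic energy at B3LYP-D3(BJ)/def2-SVP in the gas phase, unless something else is named, and a barrier is counted from the minimum at the reactant end of the path. By bond order is meant the Wiberg bond order in the IAO basis. I look at C7-O1 and C8-C9. At 2% of the stretch of the path in which the bonds change the electronic energy at B3LYP-D3(BJ)/def2-SVP in the gas phase is 23.9 kcal/mol above the minimum at the reactant end of the path, with C8-C7 at 2.74 Å (bond order 0.01), C9-O1 at 2.39 Å (0.01), C8-C9 at 1.52 Å (0.93), C7-O1 at 1.75 Å (0.74).

Where does the transition state lie? The transition state comes at 49% of the stretch of the path in which the bonds change. There I watch C9-O1 and C8-C9. At 49% of the stretch of the path in which the bonds change the electronic energy at B3LYP-D3(BJ)/def2-SVP in the gas phase is 79.9 kcal/mol above the minimum at the reactant end of the path, with C8-C7 at 2.53 Å (bond order 0.20), C9-O1 at 2.07 Å (0.23), C8-C9 at 1.94 Å (0.39), C7-O1 at 2.44 Å (0.12). The blind forecast that the transition state would be central holds: judged by how far the bond changes have come at the transition state, 48% on average (under 40% early, over 60% late), the transition state is central; the per cent of the stretch says where it lies on the way, which is another measure.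

How high is the barrier? The calculation gives a barrier in electronic energy above the minimum at the reactant end of the path at ωB97M-V/def2-TZVP//B3LYP-D3(BJ)/def2-SVP in the gas phase that comes to 88.1 kcal/mol. Right beside it I set a barrier in electronic energy above the minimum at the reactant end of the path at B3LYP-D3(BJ)/def2-SVP in the gas phase that comes to 79.9 kcal/mol. The blind forecast of 42.0 kcal/mol for the barrier in electronic energy above the minimum at the reactant end of the path at B3LYP-D3(BJ)/def2-SVP in the gas phase lies 37.9 kcal/mol under the calculated value.

Do the bonds change together or one after the other? The blind forecast that C7-O1 would change before C8-C7 along the path holds: along the path C8-C7 lags behind C7-O1. I note C7-O1 and C8-C7. C7-O1 is half changed at 23% of the stretch of the path in which the bonds change, and C8-C7 is half changed at 65% of that stretch. I note C8-C9 and C9-O1 as well. C8-C9 is half changed at 45% of that stretch, and C9-O1 is half changed at 60% of that stretch.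

The shape of the path remains. The blind forecast that the path would run in two stages does not hold: the path has a single stage.

The point at 49% of the stretch of the path in which the bonds change is not the path's end: its energy stands 82.4 kcal/mol above the minimum at the product end of the path. The step has a reaction energy of -2.5 kcal/mol in electronic energy between the minima at the two ends of the path at B3LYP-D3(BJ)/def2-SVP in the gas phase.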